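Let me read the structures. The vinyl member starts from `C=C/[CH:4]=[N+:1](/[CH2-:9])C`. The acetyl member starts from `[CH2-:9]/[N+:1](C)=[CH:4]/C(C)=O`. Each meets the same partner, `[CH2:5]=[CH:7][Se]C`. The one thing that varies is the group on C4. I map the atoms. C4 is the carbon doubly bonded to N1, and it carries the vinyl or the acetyl group. C9 is the methylene end on N1. C5 is the terminal alkene carbon. C7 is the alkene carbon that carries the selenium. C4-C5 forms, and C9-C7 forms. The varied group stands directly on an atom that gains a bond. The ring of the product holds five atoms: N1, C4, C5, C7 and C9.

What should that group do? The forecaster reasoned that the selenium on C7 would raise the filled orbital of the alkene. It reasoned that the empty orbital of the ylide would then be the one that decides the barrier. The forecaster argued that the acetyl carbonyl would pull that empty orbital down markedly. It thought the vinyl group would lower it only modestly. The forecaster expected the acetyl member to have the lower barrier and guessed at the size of the gap.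

Energies now: barriers are counted from the separated molecules; unless something else is named they are given in electronic energy, in the gas phase, at ωB97M-V/def2-TZVP//B3LYP-D3(BJ)/def2-SVP. The blind forecast that the acetyl member would have the lower barrier does not hold: the barrier in electronic energy above the separated molecules at ωB97M-V/def2-TZVP//B3LYP-D3(BJ)/def2-SVP in the gas phase for the acetyl member, 3.0 kcal/mol, is higher than that for the vinyl member, -1.4 kcal/mol. On the size of the gap, the blind forecast of 2.5 kcal/mol for the gap by which the acetyl member would lie below the other, both barriers taken in electronic energy above the separated molecules at ωB97M-V/def2-TZVP//B3LYP-D3(BJ)/def2-SVP in the gas phase, came out 6.9 kcal/mol too large. Set side by side, the barrier in electronic energy above the separated molecules at ωB97M-V/def2-TZVP//B3LYP-D3(BJ)/def2-SVP in the gas phase of the vinyl member lies 4.4 kcal/mol below that of the acetyl member.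

I go to the transition states and take the forming bonds one at a time. The varied group sits on C4, and my next question is about C4-C5. C4-C5 at the transition state of the vinyl member, 2.43 Å, is longer than that bond at the transition state of the acetyl member, 2.38 Å. Next I look at the other end of the ylide, where C9 meets C7. C9-C7 at the transition state of the acetyl member, 2.34 Å, is shorter than that bond at the transition state of the vinyl member, 2.45 Å. Now I compare the two bonds inside each member. C4-C5 at the transition state of the acetyl member, 2.38 Å, is longer than C9-C7, 2.34 Å. C4-C5 at the transition state of the vinyl member, 2.43 Å, and C9-C7, 2.45 Å, are about the same.

I want bonding as well as distance. By bond order is meant the Wiberg bond order in the IAO basis, at B3LYP-D3(BJ)/def2-SVP. The mean share of their change in bond order that the two forming bonds have made at the transition state of the vinyl member, 21%, is smaller than that at the transition state of the acetyl member, 30%. Within each member I check the two bonds against each other. At the transition state of the acetyl member, C9-C7 and C4-C5 are about equally far along. C9-C7 and C4-C5 are about equally far along at the transition state of the vinyl member. Where do both stand on the path? The transition state is early in both members. How evenly do the two bonds change? The synchronicity at the transition state of the acetyl member, 0.95, and that at the transition state of the vinyl member, 0.97, are about the same. And where does the step end? The reaction energy in electronic energy between the separate, relaxed molecules of the two sides at ωB97M-V/def2-TZVP//B3LYP-D3(BJ)/def2-SVP in the gas phase for the acetyl member, -60.2 kcal/mol, is higher than that for the vinyl member, -69.4 kcal/mol.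

Does the C9-C7 distance at the transition state go along with the barrier in this pair?

In this pair the lower barrier in electronic energy above the separated molecules at ωB97M-V/def2-TZVP//B3LYP-D3(BJ)/def2-SVP in the gas phase goes with the longer C9-C7 distance at the transition state.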